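`Fc1cc(F)cc([CH2:9][OH:4])c1.C[N:8]=[CH2:7]>>Fc1cc(F)cc([CH:9]=[O:4])c1.C[NH:8][CH3:7]`

`COC(OC)[CH2:9][OH:4].C[N:8]=[CH2:7]>>COC(OC)[CH:9]=[O:4].C[NH:8][CH3:7]`

As drawn, from left to right, either reaction is an uncatalysed transfer of two hydrogens from an alcohol to an imine.

The imine is the same in both reactions: C7 is its methylene carbon, doubly bonded to N8, and N8 bears a methyl group. The reacting core of the alcohol is also shared. C9 carries the hydroxyl oxygen O4 and two hydrogens, one of which is H9, and H4 is the hydroxyl hydrogen on O4. In both reactions the H9-C9 and O4-H4 bonds break, and the H9-C7 and H4-N8 bonds form. C9-O4 rises to a double bond and C7-N8 drops to a single bond.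

The one group that is changed sits on C9, itself a reacting atom. In the 3,5-difluorophenyl member it is a benzene ring joined to C9 through one ring carbon, with a fluorine atom on each of the two ring carbons meta to that attachment. In the dimethoxymethyl member it is a single carbon joined to C9, bearing one hydrogen and two methoxy groups. Each reaction gives an aldehyde, with C9 as its carbonyl carbon and the varied group still attached, and dimethylamine, in which N8 carries the former H4 and C7 is a methyl carbon bearing the former H9.

The zero of both barriers is the separated molecules; every barrier below is an electronic energy in the gas phase; a gap is called only where it is larger than 1.0 kcal/mol; the geometries come from B3LYP-D3(BJ)/def2-SVP for both levels.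

The 3,5-difluorophenyl member comes to a barrier of 15.4 kcal/mol at B3LYP-D3(BJ)/def2-SVP, the dimethoxymethyl member to one of 18.2 kcal/mol; between the two lies a gap of 2.8 kcal/mol, the 3,5-difluorophenyl member being the lower.

The 3,5-difluorophenyl member's barrier stands at 20.3 kcal/mol and the dimethoxymethyl member's at 23.5 kcal/mol at B3LYP-D3(BJ)/def2-TZVP, a gap of 3.2 kcal/mol with the 3,5-difluorophenyl member as the lower.

From B3LYP-D3(BJ)/def2-SVP to B3LYP-D3(BJ)/def2-TZVP the 3,5-difluorophenyl member's barrier moves by +4.9 kcal/mol and the dimethoxymethyl member's by +5.3 kcal/mol; taken as the dimethoxymethyl member's barrier less the 3,5-difluorophenyl member's, the gap is +2.8 kcal/mol at B3LYP-D3(BJ)/def2-SVP and +3.2 kcal/mol at B3LYP-D3(BJ)/def2-TZVP, a move of 0.4 kcal/mol.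

Among 192 counted pairs that 189 reactions of the class form, the sizes of the moves have these medians: 5.8 kcal/mol for a barrier, 0.3 kcal/mol for a gap; for eight of ten gaps the move is 0.8 kcal/mol or less; the order that is called at B3LYP-D3(BJ)/def2-SVP, in 103 pairs, stands at B3LYP-D3(BJ)/def2-TZVP in 87, is turned round in none and is too close to call in 16; this pair is among those counted.

As for a further pair of this class, take the gap at B3LYP-D3(BJ)/def2-SVP as the estimate of the gap at B3LYP-D3(BJ)/def2-TZVP, usually to within 0.8 kcal/mol; a barrier by itself moves by 5.8 kcal/mol in the median, at least twice as far as a gap (0.3 kcal/mol); these numbers leave aside how near either level comes to the truth.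

Worked on this pair: a move of 0.4 kcal/mol, within the allowance of 0.8 kcal/mol; the pair's order holds: the 3,5-difluorophenyl member has the lower barrier at B3LYP-D3(BJ)/def2-SVP and at B3LYP-D3(BJ)/def2-TZVP.

How often such an estimate holds was counted on some computed cases of the class; for further cases it may hold less often.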